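The question is how far along its path the saddle point of this step lies, and where that places the step among the other steps of its class.

At the reactant end of the path, before any bond has started to change, two intact molecules are present. They are the carbonyl oxide `C[C:6](C)=[O+:7][O-:3]` and water `[OH2:8]`, and the step as drawn is `C[C:6](C)=[O+:7][O-:3].[OH2:8]>>C[C:6](C)([O:7][OH:3])[OH:8]`. As drawn, from left to right, this step is a gas-phase addition of the O-H bond of a single water or alcohol molecule across a carbonyl oxide.

Start with the carbonyl oxide. Its reacting chain has three heavy atoms: C6, O7 and O3. C6 carries two methyl groups and is joined to O7 by a double bond. O7 bears a formal positive charge and is joined by a single bond to O3, the terminal oxygen, which bears a formal negative charge and carries no hydrogen. C6 carries no hydrogen either, and the two methyl groups are the only groups on it besides the chain. The water molecule brings O8 with two hydrogens. One of them is H8, the atom that moves, and the other stays on O8.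

Now the changes between the two ends. C6-O8 forms, joining the water oxygen to the carbon that carries the methyl groups. O3-H8 forms at the terminal oxygen. O8-H8 breaks in the same step. Two bonds form and one breaks. C6-O7 drops to a single bond. The oxygen-oxygen link is drawn as a single bond on both sides.

The product end of the path is `C[C:6](C)([OH:8])[O:7][OH:3]`. In it C6 has four single bonds: to the two methyl groups, to O7 and to O8. O8 keeps its remaining hydrogen as a hydroxy group, and O7, O3 and H8 make up a hydroperoxy group on the same carbon. Both formal charges of the carbonyl oxide are gone, and the product is drawn as a neutral molecule. H8 ends on O3, and O8 ends on C6 beside O7.

Energies are electronic, at B3LYP-D3(BJ)/def2-SVP in the gas phase, counted from the complex of the two partners; how far a bond has come means the share made of its change in Wiberg bond order between the path's two ends. This step's barrier is 9.6 kcal/mol and its reaction energy -28.7 kcal/mol. At the saddle point C6-O8 measures 2.02 Å (bond order 0.33), O3-H8 measures 1.41 Å (bond order 0.31) and O8-H8 measures 1.10 Å (bond order 0.58). The 79 steps of its class, computed alike, have a median of 27% for how far the three forming and breaking bonds have come at the saddle point, and eight of ten lie between 20% and 32%; here it is 29% on the mean: this step lies inside that span. These steps split at their median reaction energy, -31.0 kcal/mol: the more downhill half has its saddle points at a median of 23%, the other half at 29%: in this class the bonds have come less far at the saddle points of the more downhill steps; this step is of the less downhill half. Three classes computed alike, in the order of their median reaction energies, each with that median and with the median of how far the bonds have come at its saddle points: 277 steps of the kind a 1,3-dipolar cycloaddition of a diazo compound to an alkyne: -44.4 kcal/mol, 26%; this step's own class, 79 steps: -31.0 kcal/mol, 27%; 709 steps of the kind an electrocyclic ring opening of a cyclobutenone to a vinylketene: -1.0 kcal/mol, 59%. In this step's class the bonds have come within 7 points of the class's median in eight of ten or more of the steps: so much to allow for on a next step of the class; less far the more downhill that next step is.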